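`c1ccc(O[C@H:6]([CH2:3][CH:2]=[CH2:5])[CH:7]=[CH2:1])cc1>>c1ccc(O/[CH:6]=[CH:7]/[CH2:1][CH2:5][CH:2]=[CH2:3])cc1`

`O=[N+]([O-])[C@H:6]([CH2:3][CH:2]=[CH2:5])[CH:7]=[CH2:1]>>O=[N+]([O-])/[CH:6]=[CH:7]/[CH2:1][CH2:5][CH:2]=[CH2:3]`

As drawn, from left to right, either reaction is a Cope rearrangement.

The phenoxy member and the nitro member share one reacting chain of six carbon atoms, which runs C5, C2, C3, C6, C7, C1. Both ends of this chain, C5 and C1, are methylene carbons. In each reactant, C5-C2 and C7-C1 are drawn as double bonds, and the single bond C3-C6 links the two alkene units through a methylene carbon, C3, and a stereocentre, C6, that bears one hydrogen. In both reactions a new single bond C5-C1 forms between the chain ends, and C3-C6 breaks. In the same step, C5-C2 and C7-C1 drop to single bonds, while C2-C3 and C6-C7 rise to double bonds. The one group that is changed sits directly on C6, an end of the breaking bond C3-C6. In the phenoxy member, C6 carries an oxygen atom that is bonded to a benzene ring. In the nitro member, C6 carries the nitrogen of a nitro group, drawn with a formal positive charge on nitrogen and a formal negative charge on one oxygen. Each product is an open chain with a terminal double bond, C2-C3, and a trans double bond, C6-C7, with the changed group on C6.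

The zero of both barriers is the reactant at its lowest located minimum; both kinds of energy rest on the geometries computed at B3LYP-D3(BJ)/def2-SVP, and the harmonic frequencies are computed there too; at 1.0 kcal/mol or less a gap counts as too close to call; every barrier below is computed at B3LYP-D3(BJ)/def2-SVP in the gas phase; for the free energies every molecule counts as an ideal gas at 1 atm and 298.15 K.

The barriers in electronic energy are 31.8 kcal/mol for the phenoxy member and 30.6 kcal/mol for the nitro member: the two lie 1.2 kcal/mol apart, and the nitro member has the lower barrier.

In free energy the calculation gives 32.6 kcal/mol for the phenoxy member and 31.7 kcal/mol for the nitro member: the two lie 0.9 kcal/mol apart, too close to call.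

The change from electronic energy to free energy moves the phenoxy member's barrier by +0.8 kcal/mol and the nitro member's by +1.1 kcal/mol; taken as the nitro member's barrier less the phenoxy member's, the gap is -1.2 kcal/mol in electronic energy and -0.9 kcal/mol in free energy, a move of 0.3 kcal/mol.

For the 254 pairs counted in this class, which 197 reactions make up, a gap moves by 0.4 kcal/mol in the median where a barrier moves by 0.7 kcal/mol (sizes alone), and by 0.7 kcal/mol or less in eight pairs of ten; of the 154 pairs whose gap is called in electronic energy, the order in free energy is the same in 143, the reverse in none and too close to call in 11; this pair is one of those counted.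

Turning to a further pair of the class, the gap in free energy is usually found within 0.7 kcal/mol of the gap in electronic energy; against a gap's 0.4 kcal/mol, a barrier's own median move is 0.7 kcal/mol: more, but not twice as much; how true the harmonic treatment is lies outside these numbers.

Worked on this pair: a move of 0.3 kcal/mol, within the allowance of 0.7 kcal/mol; the nitro member has the lower barrier in electronic energy; in free energy the two are too close to call.

How often such an estimate holds was counted on some computed cases of the class; for further cases it may hold less often.

Outside that comparison, on the same geometries, the more reliable ωB97M-V/def2-TZVP gives electronic barriers of 39.0 kcal/mol for the phenoxy member and 37.7 kcal/mol for the nitro member.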